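For the step `c1cc(cc(c1)C)-c1nnc2ccc(nn12)N1C[CH:9][N:8](Cc2ccccc2)CC1.C(=O)([CH:5]=[CH2:6])OC>>[CH:5]([CH2:6][C@H:9]1CN(c2ccc3nnc(-c4cc(ccc4)C)n3n2)CC[N:8]1Cc1ccccc1)C(=O)OC`, how high is the barrier and how long is C9-C6 in the transition state?

The forecaster could see the structures, the changing bonds, the level and the medium, and it could see no number of the calculation. The substrate holds a piperazine ring with a benzyl group on one nitrogen. The radical centre C9 is bonded to N8 in that ring. C6 is the terminal carbon of the acrylate, and C5 carries the ester group. In the drawn product C9-C6 is a new bond, and C6-C5 drops to a single bond with the radical on C5. The drawing shows an attack of a carbon radical on an alkene with an acceptor group.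

The forecaster reasoned that the lone pair on N8 would make the radical at C9 strongly nucleophilic. It reasoned that the ester group would lower the acceptor orbital of the alkene, and that this polar match should lower the barrier. The forecaster argued that forming the bond would sacrifice the stabilisation from N8, and that the ester would compensate through its own delocalisation. C9 was expected to be hard to reach as a secondary ring centre. The forecaster judged the step clearly exothermic, so the transition state should be early with a long forming bond. The forecaster pictured the acrylate bound against the fused heteroaromatic ring or the benzyl ring. It expected that reaching C9 would give up part of that binding, and that this loss should raise the apparent barrier.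

The origin of energies and coordinates is OrbMol v2 (a neural network potential). Values are gas-phase electronic energy, measured from the partners' complex.

For the height, the calculation yields a barrier of 2.5 kcal/mol. The blind guess of 7.0 kcal/mol for the barrier lay 4.5 kcal/mol too high. Next comes a -19.3 kcal/mol reaction energy, between the path's two minima. Just one starting conformer and arrangement of the partners was followed.

Now the geometry. The reactants have C6-C5 of length 1.32 Å at the path's reactant end and N8-C9 at 1.38 Å at the reactant end of the path. The product carries C9-C6 at 1.54 Å at the product end of the path, C6-C5 at 1.48 Å at the path's product end and N8-C9 at 1.46 Å at the product end of the path. The computed saddle point shows a C6-C5 separation of 1.37 Å at the saddle point, N8-C9 at 1.36 Å in the transition structure and C9-C6 at 2.23 Å at the saddle point. The guess of 2.33 Å for C9-C6 ended up 0.10 Å too long. The potential was fitted to ωB97M-V/def2-TZVPD.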